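`[CH:8]#[N+:9][O-:1].COC(=O)[C:6]1=[CH:4]CCC1=O`

Five atoms carry all the change at the saddle point: O1, N9 and C8 of `[CH:8]#[N+:9][O-:1]`, and C4 and C6 of `COC(=O)[C:6]1=[CH:4]CCC1=O`, and there they form a ring of five reacting atoms, with a carbonyl group s-cis to the reacting double bond beside it. The three-atom partner is drawn with a negative formal charge on O1, a positive one on N9 and a triple bond to C8. The other partner is a cyclopentenone. Its ring double bond runs from C4, which bears a hydrogen, to C6, which bears the methyl ester group and sits next to the ring ketone.

Two new bonds join the partners. C8-C4 forms, and O1-C6 forms. C8-N9 drops to a double bond, and C4-C6 drops to a single bond. The product `COC(=O)[C@@:6]12[O:1][N:9]=[CH:8][C@@H:4]1CCC2=O` is a bicycle in which the new oxygen and nitrogen heterocycle shares the C4-C6 edge with the carbocycle, so C6 ends up with four non-hydrogen neighbours, the ester group among them.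

For anyone planning this cycloaddition the practical question is the height of the hill. How high is it, and how does the answer depend on the level that is asked? A convention is needed here: the level is B3LYP-D3(BJ)/def2-SVP in the gas phase and the energies are given in electronic energy, unless something else is named; a barrier is counted from the separated molecules. All structures, the saddle point and the minima on both sides, were optimised at that level, and every other level is a single point on them.

The geometry's own level yields a barrier in electronic energy above the separated molecules at B3LYP-D3(BJ)/def2-SVP in the gas phase that comes to 7.8 kcal/mol. What is released on ring closure appears there as a reaction energy of -34.6 kcal/mol in electronic energy between the separate, relaxed molecules of the two sides at B3LYP-D3(BJ)/def2-SVP in the gas phase.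

What do the other three levels say for the same climb? Taking the levels name by name, the next one returns a barrier in electronic energy above the separated molecules at ωB97M-V/def2-TZVP//B3LYP-D3(BJ)/def2-SVP in the gas phase that comes to 13.4 kcal/mol. As for the shift, set against B3LYP-D3(BJ)/def2-SVP, ωB97M-V/def2-TZVP//B3LYP-D3(BJ)/def2-SVP raises the barrier, counted from the separated molecules, by 5.5 kcal/mol, both in electronic energy in the gas phase. For the overall change the same level has a reaction energy of -41.7 kcal/mol in electronic energy between the separate, relaxed molecules of the two sides at ωB97M-V/def2-TZVP//B3LYP-D3(BJ)/def2-SVP in the gas phase.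

Then come two levels that share a name in front and differ in what stands behind the slash. One of them has a barrier in electronic energy above the separated molecules at ωB97X-D/6-311+G(d,p)//B3LYP-D3(BJ)/def2-SVP in the gas phase that comes to 13.5 kcal/mol. Set against B3LYP-D3(BJ)/def2-SVP, ωB97X-D/6-311+G(d,p)//B3LYP-D3(BJ)/def2-SVP raises the barrier, counted from the separated molecules, by 5.6 kcal/mol, both in electronic energy in the gas phase. Its value for the overall change is a reaction energy of -38.8 kcal/mol in electronic energy between the separate, relaxed molecules of the two sides at ωB97X-D/6-311+G(d,p)//B3LYP-D3(BJ)/def2-SVP in the gas phase.

The remaining level comes out with a barrier in electronic energy above the separated molecules at ωB97X-D/def2-TZVP//B3LYP-D3(BJ)/def2-SVP in the gas phase that comes to 15.1 kcal/mol. For product against starting materials it has a reaction energy of -36.9 kcal/mol in electronic energy between the separate, relaxed molecules of the two sides at ωB97X-D/def2-TZVP//B3LYP-D3(BJ)/def2-SVP in the gas phase. Set against B3LYP-D3(BJ)/def2-SVP, ωB97X-D/def2-TZVP//B3LYP-D3(BJ)/def2-SVP raises the barrier, counted from the separated molecules, by 7.3 kcal/mol, both in electronic energy in the gas phase.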